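On seeing `c1c(S(O[c:1]2[cH:2][cH:6]ccc2/C=C(\C#N)C(=O)Nc2sc(Cc3c4c(ccc3)cccc4)nn2)(=O)=O)ccc(F)c1.F[C:3](F)F>>c1(ccc(cc1)F)S(=O)(=O)O[C:1]1[C@@H:2]([CH:6]=CC=C1/C=C(/C(=O)Nc1sc(Cc2c3ccccc3ccc2)nn1)C#N)[C:3](F)(F)F`, the forecaster thought of a very reactive, electrophilic radical meeting a ring carbon.

The step is an attack of a small carbon radical at a carbon of a six-membered aromatic ring.

The structures show where the change sits. In the substrate, C2 carries a hydrogen, and its ring neighbours are C6 and C1. C1 carries the oxygen of the sulfonate ester, and the ring carbon on the other side of C1 carries the side chain with the cyano and amide groups. In the product, the new bond C2-C3 forms, and C2-C1 and C6-C2 each drop to a single bond. The product is drawn with its unpaired electron on C1.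

The forecaster reasoned that the new bond would be strong enough to make the addition clearly exothermic. It concluded that the transition state should be early, with a long forming bond and a ring that would have changed little. The forecaster thought the ester and the side chain would make the ring somewhat electron-poor. It reasoned that this would weaken the polar help such a radical should get. It expected the oxygen on C1 to stabilize spin at that carbon. It expected C2, with only its hydrogen, to be open to the radical. The forecaster judged that these influences would roughly cancel. The barrier should then resemble that for addition to a simple benzene ring. The forecaster also argued that the substrate was large and polarizable. Dispersion attraction to the radical in the gas phase should then bring the transition state down from the separated species.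

Now the energies. The measure is gas-phase electronic energy, from the separate molecules.

Both geometries and energies rest on a neural network potential, OrbMol v2.

For this addition the calculation arrives at a barrier that comes to 4.6 kcal/mol. The blind forecast of 2.5 kcal/mol for the barrier came out 2.1 kcal/mol too low. The barrier rests on a single initial conformer.

Next comes a reaction energy that comes to -21.8 kcal/mol between the separate, relaxed molecules of the two sides.

The ring bonds at C2 are the next thing to look at, each in the reactant, at the saddle point and in the product. The computed structures give C2-C1 at 1.38 Å at the start of the path, C2-C1 at 1.41 Å at the saddle point and C2-C1 at 1.49 Å at the end of the path. The other ring bond shows C6-C2 measuring 1.39 Å at the path's start, C6-C2 at 1.41 Å in the transition state and C6-C2 at 1.50 Å at the path's product end.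

That leaves the new bond between the two carbons, where the optimised structures have C2-C3 of length 1.54 Å at the end of the path and C2-C3 at 2.18 Å in the transition state. The forecast of 2.35 Å for C2-C3 was 0.17 Å too long. The potential approximates ωB97M-V in def2-TZVPD. A correction fitted to DFT on steps of this kind raised the energy of the separated reactants by four tenths of a kcal/mol.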